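Notes to self on the hydrogen shift in the pyrazolone. Start at the reactant end, with every bond still as drawn: `[H]/N=N/[C:4]1=[N:1][NH:8][C:6](=O)[CH2:5]1`. The ring has five members. C4 carries the diazenyl group outside the ring and is drawn with a double bond to N1. N1 is bonded to N8, which carries a hydrogen. N8 is bonded to the carbonyl carbon C6, and C6 to C5, the methylene carbon that closes the ring back to C4. H5 is one of the hydrogens on C5.

The product is `[H]/N=N/[C@@H:4]1[N:1]=[NH+:8][C:6]([O-])=[CH:5]1`. Reading one drawing against the other: C5-H5 breaks and C4-H5 forms. C4 and C5 are neighbours in the ring, so the hydrogen moves from one carbon to the adjacent one. The rest of the ring is redrawn around that move. C4-N1 drops to a single bond, N8-N1 rises to a double bond, C5-C6 rises to a double bond, and the bond from C6 to oxygen drops to a single bond. C4 ends with four single bonds and is a stereocentre in the drawing. The carbonyl oxygen is drawn with a negative formal charge in the product, and N8 with a positive one, still holding its hydrogen.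

Questions to carry along the path. Where does H5 stand between the two carbons at each point I look at? Where in the stretch of bond changes does the transition state lie? Is there a resting place between the two ends? How high is the top?

Conventions, so that I do not trip over them when I reread this: the charges are IAO charges and the bond orders are of Wiberg's kind, in the IAO basis. And for the energies, what follows is electronic energy at B3LYP-D3(BJ)/def2-SVP in the gas phase wherever nothing else is named, with each barrier counted from the minimum at the reactant end of the path.

The place to look near the start of the stretch is H5 and its distances to the two carbons. In the calculation, at 8% of the stretch of the path in which the bonds change the electronic energy at B3LYP-D3(BJ)/def2-SVP in the gas phase is 18.1 kcal/mol above the minimum at the reactant end of the path, with C4-H5 at 1.74 Å (bond order 0.04), C5-H5 at 1.13 Å (0.83).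

Next thing to watch is the same pair of distances at the top of the profile, and the bond orders of the two bonds to H5 there. Where is the top? The transition state lies at 73% of the stretch of the path in which the bonds change. At that place, at 73% of the stretch of the path in which the bonds change the electronic energy at B3LYP-D3(BJ)/def2-SVP in the gas phase is 58.7 kcal/mol above the minimum at the reactant end of the path, with C4-H5 at 1.17 Å (bond order 0.65), C5-H5 at 1.62 Å (0.21). On the character of this saddle point, judged by how far the bond changes have come, the transition state is late.

For the progress of the two bonds to H5, the computed path has one entry each. C5-H5 is half changed at 52% of the stretch of the path in which the bonds change. C4-H5 is half changed at 53% of that stretch.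

On the question of a resting place, the path has a single stage.

That leaves the height. The hydrogen shift has a barrier of 58.7 kcal/mol in electronic energy above the minimum at the reactant end of the path at B3LYP-D3(BJ)/def2-SVP in the gas phase. A single-point energy on the same geometries yields a barrier of 60.5 kcal/mol in electronic energy above the minimum at the reactant end of the path at ωB97M-V/def2-TZVP//B3LYP-D3(BJ)/def2-SVP in the gas phase.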